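In `COC[C:2](COC)=[S+:6][O-:3].C[C:4]#[C:9]Br>>COC[C:2]1(COC)[S:6][O:3][C:9](Br)=[C:4]1C`, two methoxymethyl groups sit on C2, a methyl group sits on C4 and a bromine atom sits on C9. As drawn, from left to right, this step is a 1,3-dipolar cycloaddition of a sulfine (a thiocarbonyl oxide) to an alkyne. The sulfine `COC[C:2](COC)=[S+:6][O-:3]` is built around the chain C2, S6, O3. C2 is double-bonded to S6 and S6 is single-bonded to O3, with a formal positive charge on S6 and a formal negative charge on O3. C2 carries no hydrogen: its two other bonds go to methylene carbons, and each of these carries a methoxy group, which makes the two substituents on C2 identical as drawn. The alkyne `C[C:4]#[C:9]Br` has a triple bond between C4 and C9. Its two ends differ: C4 bears the methyl group and C9 the bromine atom. Two bonds form, and each joins an end of the chain C2, S6, O3 to one alkyne carbon. C2 bonds to C4, the methyl-bearing carbon, in the new bond C2-C4. O3 bonds to C9, the bromine-bearing carbon, in the new bond O3-C9. C2-S6 drops to a single bond, and C4-C9 drops to a double bond. S6 remains bonded to both C2 and O3. The drawn product `COC[C:2]1(COC)[S:6][O:3][C:9](Br)=[C:4]1C` is neutral, with formal charges on neither S6 nor O3. Its new ring runs through C2, C4, C9, O3 and S6. C2 is now a saturated carbon bearing the two methoxymethyl groups, C4 keeps its methyl group, and C9 keeps its bromine and now bears O3 as well. B3LYP-D3(BJ)/def2-SVP, gas phase, for energies, geometries and harmonic frequencies alike; in this class two molecules meet at the saddle point, and both barriers count from the separated molecules. Added here is the change in zero-point energy, the energy that a molecule's vibrations keep even at absolute zero. 12.4 kcal/mol in electronic energy, 13.5 kcal/mol with zero-point energy: a correction of +1.1 kcal/mol. Four in five of 615 counted reactions of the class show a correction from +0.7 kcal/mol to +1.3 kcal/mol, median +1.0 kcal/mol. Adding 1.0 kcal/mol to the electronic barrier of each of these reactions gave the one with zero-point energy to within 0.3 kcal/mol in at least four cases in five: the margin to keep. 12.4 kcal/mol plus 1.0 kcal/mol makes 13.4 kcal/mol; computed: 13.5 kcal/mol; the gap, 0.1 kcal/mol, lies inside the margin. A basis as small as def2-SVP describes oxidised sulfur poorly. B3LYP-D3(BJ)/def2-SVP puts this step's electronic barrier too low: on the same geometries ωB97M-V/def2-TZVP gives 22.9 kcal/mol.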